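Notes to self, one ammonium ylide step. The forecaster saw only the structures, the bonds that change, the level, the medium and what was asked. Every number of the calculation stayed hidden from it: no energy, no length, no bond order.

The step as drawn, with labels on the reacting atoms: `C[N+:6](C)([CH2:9][CH3:5])[CH-:2]CC#N>>[CH2:5]=[CH2:9].C[N:6](C)[CH2:2]CC#N`. The step drawn here, read from left to right, is an alpha',beta elimination of a free ammonium ylide over five centres, the ylide carbon taking the beta hydrogen, giving an alkene and a tertiary amine.

Reading the left side: N6 carries the formal positive charge and four carbon groups, namely two methyl groups, the ethyl group built from C9 and C5, and C2. C2 carries the formal negative charge and is bonded directly to N6, and its remaining substituent is a methylene bearing the cyano group. H5 is one of the hydrogens on C5, the methyl end of the ethyl group. Reading the right side: the former H5 now stands on C2, N6 has lost its bond to C9 and is a neutral tertiary amine nitrogen, and C5 and C9 have left as a small alkene. So H5-C2 forms, H5-C5 breaks, C9-N6 breaks, and C5-C9 rises to a double bond. All of this lies in the drawing.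

The forecaster pictured C2 as an internal base that would pull H5 off C5 in the same motion that would break C9-N6. The forecaster pictured a cyclic transition state through C2, N6, C9, C5 and H5. The forecaster judged C2 to be a fairly strong base, expected to take the proton readily. It reasoned that the cyano group would stand one methylene too far out to conjugate with C2. The forecaster thought the cationic nitrogen would make C9-N6 a good bond to break. The forecaster argued that the collapse of separated charges into two neutral molecules should release plenty of energy. It reasoned that the need to break two bonds in one motion should hold the transition state back from the reactant side. The forecaster expected a central transition state. H5 should stand roughly midway between C5 and C2, with the forming bond a little longer than the breaking one. The forecaster also guessed a value for the barrier from the same arguments.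

Now to the calculation. The level is ωB97M-V/def2-TZVP//B3LYP-D3(BJ)/def2-SVP in the gas phase and the energies are given in electronic energy, unless something else is named; a barrier is counted from the reactant at its lowest located minimum. Energy is the natural place to begin, with the two ends of the step. The calculation gives a reaction energy in electronic energy between the separate, relaxed molecules of the two sides at ωB97M-V/def2-TZVP//B3LYP-D3(BJ)/def2-SVP in the gas phase that comes to -30.1 kcal/mol. How high is the climb between them? The step has a barrier in electronic energy above the reactant at its lowest located minimum at ωB97M-V/def2-TZVP//B3LYP-D3(BJ)/def2-SVP in the gas phase that comes to 18.0 kcal/mol. The blind forecast of 28.0 kcal/mol for the barrier in electronic energy above the reactant at its lowest located minimum at ωB97M-V/def2-TZVP//B3LYP-D3(BJ)/def2-SVP in the gas phase was 10.0 kcal/mol too high.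

What does the hydrogen do at the top of that climb? For the bond that H5 leaves, the optimised structure has H5-C5 at 1.10 Å at the reactant end of the path and H5-C5 at 1.18 Å at the transition state. The forecast of 1.32 Å for H5-C5 was 0.14 Å too long. On the carbon taking up H5, the computed path has H5-C2 at 1.81 Å, against H5-C2 at 1.10 Å at the product end of the path. The blind forecast of 1.42 Å for H5-C2 at the transition state was 0.39 Å too short. Side by side, H5-C5 at the transition state, 1.18 Å, is shorter than H5-C2, 1.81 Å. The carbon-nitrogen bond comes with C9-N6 at 1.52 Å at the reactant end of the path and C9-N6 at 1.90 Å at the transition state.

Next, bond orders and charges. The charges are IAO charges and the bond orders are of Wiberg's kind, in the IAO basis, at B3LYP-D3(BJ)/def2-SVP. The saddle region carries H5-C2 with a bond order of 0.21 at the transition state, H5-C5 with a bond order of 0.73 and C9-N6 with a bond order of 0.56. The ethyl carbons come with C5-C9 with a bond order of 1.18. The bond order of C9-N6 at the transition state, 0.56, is smaller than that of H5-C5, 0.73.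

Where does the charge sit? The ylide carbon has a charge of -0.50 e on C2 at the reactant end of the path and a charge of -0.33 e on C2 at the transition state. The nitrogen has a charge of 0.08 e on N6 at the reactant end of the path and a charge of 0.02 e on N6 at the transition state. The nitrogen-bound ethyl carbon has a charge of -0.12 e on C9 at the reactant end of the path and a charge of -0.20 e on C9 at the transition state. The migrating hydrogen has a charge of 0.17 e on H5 at the reactant end of the path and a charge of 0.14 e on H5 at the transition state.

How far has each bond come? H5-C2 stands at 20% of its change in bond order, and H5-C5 stands at 21% of its change in bond order. At the transition state, H5-C5 and H5-C2 are about equally far along, and along the path H5-C5 and H5-C2 change together. C9-N6 stands at 40% of its change in bond order at the transition state, and at the transition state, H5-C2 is less advanced than C9-N6. Along the path the bonds change in one stage, with a synchronicity of 0.77 at the transition state. On average the three forming and breaking bonds stand at 27% of their change in bond order at the transition state. The blind forecast that the transition state would be central does not hold: the transition state is early.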